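I read the groups off the drawing: `CC(C)[C:3]1=[C:8](Cl)[C:2](=[O:1])[C:9](=[O:7])[O:6]1>>CC(C)[C:3]([C:8](Cl)=[C:2]=[O:1])=[O:6].[C-:9]#[O+:7]`. C9 carries O7 and is bonded to O6 and C2. C2 carries O1 as a second carbonyl. C8 stands next to C2 and bears the chlorine. C3 stands next to O6 and bears the isopropyl group. The drawn ring has five atoms. Both breaking bonds, O6-C9 and C9-C2, end on C9, so C9 leaves the ring with O7.

The step drawn here, read from left to right, is a loss of carbon monoxide from a furan-2,3-dione to an alpha-oxoketene.

Now I do the bookkeeping on the fragment that remains. C3-O6 rises to a double bond. C2-C8 rises to a double bond. C8-C3 drops to a single bond.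

What should this cost? The forecaster reasoned that two strong sigma bonds had to break in one transition state. It thought the carbon monoxide triple bond would form completely only as the fragment departed. It assumed that the chlorine on C8 should stabilise the developing ketene carbon, which is probably mistaken, as chlorine generally destabilises a ketene. The isopropyl group on C3 should stabilise the forming ketone. For the whole step, the forecaster judged that two broken single bonds would stand against a stronger carbon-oxygen bond in carbon monoxide, a new ketone and a new cumulated double bond. It expected that balance to end uphill.

I need a convention before any number: energies are given in electronic energy at ωB97M-V/def2-TZVP//B3LYP-D3(BJ)/def2-SVP in the gas phase, unless something else is named, and a barrier is counted from the reactant at its lowest located minimum. The calculation gives a 31.0 kcal/mol barrier in electronic energy above the reactant at its lowest located minimum at ωB97M-V/def2-TZVP//B3LYP-D3(BJ)/def2-SVP in the gas phase. The blind forecast of 33.0 kcal/mol for the barrier in electronic energy above the reactant at its lowest located minimum at ωB97M-V/def2-TZVP//B3LYP-D3(BJ)/def2-SVP in the gas phase came out 2.0 kcal/mol too high, which counts as a hit.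

Now the starting point. I take the other zero and find a 31.0 kcal/mol barrier in electronic energy above the minimum at the reactant end of the path at ωB97M-V/def2-TZVP//B3LYP-D3(BJ)/def2-SVP in the gas phase.

Next I keep the geometries and change the level. The barrier in electronic energy above the reactant at its lowest located minimum in the gas phase, always with the saddle point and the minima on both sides as optimised at B3LYP-D3(BJ)/def2-SVP, comes to 30.7 kcal/mol at B3LYP-D3(BJ)/def2-SVP, 30.5 kcal/mol at B3LYP-D3(BJ)/6-31G(d), 30.8 kcal/mol at M06-2X/6-311+G(d,p), 38.0 kcal/mol at PBE0-D3(BJ)/def2-SVP and 31.0 kcal/mol at ωB97M-V/def2-TZVP. I check each one against the level of the geometry. In electronic energy in the gas phase, the change from B3LYP-D3(BJ)/def2-SVP to B3LYP-D3(BJ)/6-31G(d)//B3LYP-D3(BJ)/def2-SVP moves the barrier, counted from the reactant at its lowest located minimum, by 0.2 kcal/mol, which counts as about the same. In electronic energy in the gas phase, the change from B3LYP-D3(BJ)/def2-SVP to M06-2X/6-311+G(d,p)//B3LYP-D3(BJ)/def2-SVP moves the barrier, counted from the reactant at its lowest located minimum, by 0.1 kcal/mol, which counts as about the same. In electronic energy in the gas phase, the change from B3LYP-D3(BJ)/def2-SVP to PBE0-D3(BJ)/def2-SVP//B3LYP-D3(BJ)/def2-SVP raises the barrier, counted from the reactant at its lowest located minimum, by 7.3 kcal/mol.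

Where does the step lead? I get a reaction energy in electronic energy between the minima at the two ends of the path at B3LYP-D3(BJ)/def2-SVP in the gas phase that comes to 21.9 kcal/mol. I also get a reaction energy in electronic energy between the minima at the two ends of the path at ωB97M-V/def2-TZVP//B3LYP-D3(BJ)/def2-SVP in the gas phase that comes to 16.8 kcal/mol. The separated fragments give a reaction energy in electronic energy between the separate, relaxed molecules of the two sides at ωB97M-V/def2-TZVP//B3LYP-D3(BJ)/def2-SVP in the gas phase that comes to 19.0 kcal/mol. The blind forecast of 8.0 kcal/mol for the reaction energy in electronic energy between the separate, relaxed molecules of the two sides at ωB97M-V/def2-TZVP//B3LYP-D3(BJ)/def2-SVP in the gas phase came out 11.0 kcal/mol too low.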